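`FC(F)(F)[C@H:7]([CH2:9][CH:5]=[CH2:2])[CH:6]=[CH2:1]>>FC(F)(F)/[CH:7]=[CH:6]\[CH2:1][CH2:2][CH:5]=[CH2:9]`

`C1CC1[C@@H:7]([CH2:9][CH:5]=[CH2:2])[CH:6]=[CH2:1]>>C1CC1/[CH:7]=[CH:6]\[CH2:1][CH2:2][CH:5]=[CH2:9]`

One class holds both reactions shown: taken from left to right as drawn, either one is a Cope rearrangement.

One group separates these two drawings, the group on C7: a trifluoromethyl group in the trifluoromethyl member, a cyclopropyl group in the cyclopropyl member. On the left-hand side of each reaction stands one molecule in which C7 carries that group, a hydrogen, a vinyl arm made of C6 and C1, and an allyl arm made of C9, C5 and C2. C1 and C2 are the terminal methylene carbons of those arms. On the right-hand side stands one open chain, running C7, C6, C1, C2, C5, C9, with C9 as the terminal methylene carbon. In both members the right-hand side has a new single bond, C2-C1, and the C9-C7 bond of the left-hand side is gone. C7-C6 rises to a double bond, and so does C5-C9. C2-C5 drops to a single bond, and so does C6-C1. The changed group stands directly on C7 on each side. On the left-hand side, C7 is one end of the C9-C7 bond that breaks. On the right-hand side, C7 is one end of the new double bond to C6.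

Two reaction energies within 1.0 kcal/mol of each other are too close to call; otherwise the more negative one is named as the lower; the structures of reactants and products were optimised once, at B3LYP-D3(BJ)/def2-SVP, and both levels use them; both reaction energies are defined alike: the difference between the reactant and the product, each at its lowest located minimum, with the left-hand side subtracted; the reaction energies compared are electronic ones, for the gas phase.

Taken at M06-2X/def2-TZVP, the reaction energy is 2.8 kcal/mol in the trifluoromethyl member's case and -1.9 kcal/mol in the cyclopropyl member's, so that the cyclopropyl member lies 4.7 kcal/mol lower.

The trifluoromethyl member has a reaction energy of 2.6 kcal/mol at ωB97M-V/def2-TZVP, the cyclopropyl member one of -1.2 kcal/mol: a difference of 3.8 kcal/mol, and the cyclopropyl member lies lower.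

Subtracting the trifluoromethyl member's reaction energy from the cyclopropyl member's gives the energy of a formal exchange: the cyclopropyl member's reaction forwards, the trifluoromethyl member's backwards.

The trifluoromethyl member's reaction energy shifts by -0.2 kcal/mol between M06-2X/def2-TZVP and ωB97M-V/def2-TZVP; the cyclopropyl member's shifts by +0.7 kcal/mol; the difference was -4.7 kcal/mol and becomes -3.8 kcal/mol: a change of 0.9 kcal/mol.

From 191 reactions of this class 247 pairs were formed and counted: the median sizes are 0.4 kcal/mol for the shift of a reaction energy and 0.4 kcal/mol for the change of a difference; in eight pairs out of ten the change stays at 0.7 kcal/mol or less; ranking is possible at M06-2X/def2-TZVP for 178 pairs: at ωB97M-V/def2-TZVP the ranking comes out the same in 159, opposite in none, too close to call in 19; this pair is part of that count.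

Given a further pair from this class, estimate the difference at ωB97M-V/def2-TZVP by the one at M06-2X/def2-TZVP; eight times out of ten the two lie within 0.7 kcal/mol; in 159 of the 178 ranked pairs the lower member stays the same; here the difference is no steadier than a single reaction energy, whose median shift is 0.4 kcal/mol against 0.4 kcal/mol; whether either level is right in itself, these counts do not say.

This pair: a change of 0.9 kcal/mol in the difference, outside the 0.7 kcal/mol that covers eight pairs in ten; the ranking is the same both times: the cyclopropyl member lies lower at M06-2X/def2-TZVP and at ωB97M-V/def2-TZVP.

How often such an estimate holds was counted on some computed cases of the class; for further cases it may hold less often.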